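I start with what the drawing tells me. The diene is `[CH2:9]=[CH:3][C:5](=[CH2:8])S(C)(=O)=O`. Its four reacting carbons are C9, C3, C5 and C8. C5 carries the methylsulfonyl group. C9 and C8 are the two methylene ends. The other molecule is `N#C/[CH:4]=[CH:6]/Cl`. Its double bond is C4-C6. C4 bears the cyano group, C6 bears the chlorine, and the two groups stand trans across that bond.

Now the product, `CS(=O)(=O)[C:5]1=[CH:3][CH2:9][C@@H:4](C#N)[C@H:6](Cl)[CH2:8]1`. I see a six-membered ring as drawn. C9 is joined to C4 and C8 is joined to C6. So two bonds form: C9-C4 forms, C8-C6 forms. Inside the diene, C9-C3 drops to a single bond and C5-C8 drops to a single bond. C3-C5 rises to a double bond. C4-C6 drops to a single bond. The cyano carbon ends up next to C9, the chlorine carbon next to C8. The sulfonyl group stays on C5, now on the ring's double bond.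

At the saddle point the reacting atoms form a ring of six atoms, and the approach is exo. I commit to that and move on.

What is open? How high is the climb to this saddle point? What energy does the ring closure release? And how does each number read when other levels are applied to the same optimised structures?

I need a convention before any energy. Here it is: what follows is electronic energy at B3LYP-D3(BJ)/def2-SVP in the gas phase wherever nothing else is named, with each barrier counted from the separated molecules.

The geometry's own level comes first. For the climb the calculation finds an 11.8 kcal/mol barrier in electronic energy above the separated molecules at B3LYP-D3(BJ)/def2-SVP in the gas phase. Across the whole step I get a reaction energy in electronic energy between the separate, relaxed molecules of the two sides at B3LYP-D3(BJ)/def2-SVP in the gas phase that comes to -50.3 kcal/mol.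

Next, the other level with the same basis set and the same kind of correction. The single points yield a 10.0 kcal/mol barrier in electronic energy above the separated molecules at PBE0-D3(BJ)/def2-SVP//B3LYP-D3(BJ)/def2-SVP in the gas phase. As for the shift, set against B3LYP-D3(BJ)/def2-SVP, PBE0-D3(BJ)/def2-SVP//B3LYP-D3(BJ)/def2-SVP lowers the barrier, counted from the separated molecules, by 1.8 kcal/mol, both in electronic energy in the gas phase. The step itself has a reaction energy in electronic energy between the separate, relaxed molecules of the two sides at PBE0-D3(BJ)/def2-SVP//B3LYP-D3(BJ)/def2-SVP in the gas phase that comes to -60.5 kcal/mol.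

Now the pair of Minnesota levels, one basis set after the other. I take a 14.9 kcal/mol barrier in electronic energy above the separated molecules at M06-2X/6-31G(d)//B3LYP-D3(BJ)/def2-SVP in the gas phase. In terms of the shift, set against B3LYP-D3(BJ)/def2-SVP, M06-2X/6-31G(d)//B3LYP-D3(BJ)/def2-SVP raises the barrier, counted from the separated molecules, by 3.2 kcal/mol, both in electronic energy in the gas phase. Then I note a 15.3 kcal/mol barrier in electronic energy above the separated molecules at M06-2X/6-311+G(d,p)//B3LYP-D3(BJ)/def2-SVP in the gas phase. Here, set against B3LYP-D3(BJ)/def2-SVP, M06-2X/6-311+G(d,p)//B3LYP-D3(BJ)/def2-SVP raises the barrier, counted from the separated molecules, by 3.5 kcal/mol, both in electronic energy in the gas phase.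

One pair is left, again in two basis sets. Set against B3LYP-D3(BJ)/def2-SVP, ωB97X-D/def2-SVP//B3LYP-D3(BJ)/def2-SVP raises the barrier, counted from the separated molecules, by 5.2 kcal/mol, both in electronic energy in the gas phase. Set against B3LYP-D3(BJ)/def2-SVP, ωB97X-D/6-311+G(d,p)//B3LYP-D3(BJ)/def2-SVP raises the barrier, counted from the separated molecules, by 6.7 kcal/mol, both in electronic energy in the gas phase.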